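`COC/[CH:7]=[CH:1]/[CH2:6][SiH2:5]C>>COC[C@H:7]([CH:1]=[CH2:6])[SiH2:5]C`

`C[SiH2:5][CH2:6]/[CH:1]=[CH:7]/c1ccc(F)cc1>>C[SiH2:5][C@H:7](c1ccc(F)cc1)[CH:1]=[CH2:6]`

The two reactions drawn here belong to one class: read from left to right, each is a 1,3-silyl shift of an allylsilane.

Both reactions share a three-carbon allyl unit, made up of C6, C1 and C7, and a methylsilyl group, whose silicon atom Si5 carries one methyl group and two hydrogens. In each reactant, Si5 is bonded to the methylene carbon C6, and C1 and C7 are joined by a trans double bond. The Si5-C7 bond forms and the Si5-C6 bond breaks; in the same step, C6-C1 rises to a double bond and C1-C7 drops to a single bond. The one group changed from member to member stands directly on C7, an atom that gains a bond. In the methoxymethyl member, C7 carries a methylene carbon bearing a methoxy group; in the 4-fluorophenyl member, it carries a benzene ring with fluorine para to the point of attachment. In each product, C7 holds four different substituents: hydrogen, the varied group, Si5 and a vinyl group formed by C1 and C6, with C6 as its terminal methylene. C7 is therefore a stereocentre. Each product is an isomer of its reactant and is itself an allylsilane.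

The two barriers have the same kind of zero: the reactant at its lowest located minimum; no structure is optimised anew for the other kind of energy: geometries and harmonic frequencies are those of B3LYP-D3(BJ)/def2-SVP; no lower barrier is named where the two lie within 1.0 kcal/mol; all barriers here come from one level, B3LYP-D3(BJ)/def2-SVP, in the gas phase; 298.15 K and 1 atm, ideal gas, are the conditions of the free energies.

In electronic energy one finds a barrier of 52.0 kcal/mol for the methoxymethyl member and of 47.9 kcal/mol for the 4-fluorophenyl member, a gap of 4.1 kcal/mol with the 4-fluorophenyl member as the lower.

The barriers in free energy are 51.9 kcal/mol for the methoxymethyl member and 48.2 kcal/mol for the 4-fluorophenyl member, a gap of 3.7 kcal/mol with the 4-fluorophenyl member as the lower.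

Between electronic energy and free energy the two barriers move by -0.1 kcal/mol (the methoxymethyl member) and +0.3 kcal/mol (the 4-fluorophenyl member); the 4-fluorophenyl member's barrier less the methoxymethyl member's makes a gap of -4.1 kcal/mol before the change and of -3.7 kcal/mol after, a move of 0.4 kcal/mol.

Among 245 counted pairs that 186 reactions of the class form, the median size of a barrier's move is 0.4 kcal/mol, that of a gap's move 0.3 kcal/mol; 0.6 kcal/mol or less is the move of eight gaps in ten; of the 158 pairs whose gap is called in electronic energy, the order in free energy is the same in 145, the reverse in none and too close to call in 13; this pair is among those counted.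

When a further pair of the class is taken up, take the gap in electronic energy as the estimate of the gap in free energy, usually to within 0.6 kcal/mol; against a gap's 0.3 kcal/mol, a barrier's own median move is 0.4 kcal/mol: more, but not twice as much; what is counted is what the change of the kind of energy does to a pair's gap, not the error of the harmonic treatment.

This pair's gap moves by 0.4 kcal/mol, within the allowance of 0.6 kcal/mol; and the order stands: the lower barrier is the 4-fluorophenyl member's in electronic energy and in free energy.

How often such an estimate holds was counted on some computed cases of the class; for further cases it may hold less often.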